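The forecaster thought at once of a group transfer around a ring of six reacting atoms. The two reactants are `C[CH:6]([CH3:1])[CH3:9]` and `CC(C)[CH:5]=[O:2]`, and the products are `C[CH:6]=[CH2:9]` and `CC(C)[CH:5]([OH:2])[CH3:1]`. As drawn, C5-C1 forms and O2-H9 forms, while C6-C1 breaks and C9-H9 breaks. The bond C6-C9 rises to a double bond, and C5-O2 drops to a single bond. The methyl carbon C1 is bonded to C6 in the reactant and to C5 in the product. The hydrogen H9 is bonded to C9 in the reactant and to O2 in the product.

The forecaster reasoned that the migrating methyl group carries nothing that would ease its transfer. It reasoned that two strong single bonds would have to be given up, and that a saturated carbon should overlap poorly with two partners at once. The forecaster judged that alkyl transfers of this kind should carry very high barriers, and it expected the isopropyl group next to C5 to add to the cost. For the geometry, the forecaster pictured a flattened methyl group between its two carbon partners, and it expected both partial bonds to that carbon to be very long. The guess for C6-C1 should be read in that light. The forecaster argued that C6 would take on cationic character as the methyl group departs, and that H9 would thereby become acidic. It reasoned further that O2 would become alkoxide-like as C5 is attacked, so that H9 should be partly transferred at the saddle point. The forecaster thought both breaking bonds would be strongly stretched, and it concluded that the transition state would be central.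

The RGD1 data set reports no path followed from this saddle point at a DFT level; it assigned the saddle point to this reaction with a trained classifier. The saddle point and the energies are the set's: electronic energies at B3LYP-D3/TZVP in the gas phase, each side as the set optimised it, each molecule on its own. Ours, at B3LYP-D3(BJ)/def2-SVP on the set's geometries, are the bond orders (Wiberg, IAO basis) and the IAO charges.

The geometry of the six-membered ring of reacting atoms comes before the energies. For the departing methyl group the optimised saddle point has C6-C1 at 2.45 Å at the transition state. On this carbon-carbon distance: the forecast of 2.10 Å for C6-C1 came out 0.35 Å too short. The new bond of the same methyl carbon appears as C5-C1 at 2.20 Å. The hydrogen is described by two distances, and the calculation places C9-H9 at 1.21 Å and O2-H9 at 1.42 Å. The forecast of 1.30 Å for O2-H9 came out 0.12 Å too short, which counts as a hit.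

The bond orders describe the same picture in another measure. Among the breaking bonds, the bond order of C6-C1 at the transition state, 0.39, is smaller than that of C9-H9, 0.61. Among the forming bonds, the bond order of C5-C1 at the transition state, 0.45, is larger than that of O2-H9, 0.27. The two bonds that only change their order show a C6-C9 bond order of 1.30 at the transition state and a C5-O2 bond order of 1.46. Expressed as shares of each bond's change between reactant and product, C6-C1 has made 61% of its change in bond order, and C5-C1 has made 45% of its change in bond order. For the two bonds to hydrogen, C9-H9 has made 37% of its change in bond order, and O2-H9 has made 31% of its change in bond order. Two comparisons at the saddle point are supported by these shares: C6-C1 is further along than O2-H9 at the transition state, and C6-C1 is further along than C9-H9 at the transition state. The remaining pairs of bonds are left unranked. As a summary of the four, on average the four forming and breaking bonds stand at 43% of their change in bond order at the transition state, and the accompanying index is a synchronicity of 0.85 at the transition state. Regarding the position of the saddle point between the two sides, the blind forecast that the transition state would be central holds: this is a central transition state.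

The energies complete the case. The balance between the two sides is a 13.5 kcal/mol reaction energy. For the back reaction the data set yields a reverse barrier of 79.7 kcal/mol above the separate products. In the forward direction the computed result is a barrier above the separate reactants that comes to 93.2 kcal/mol. As to this height, the blind forecast of 92.0 kcal/mol for the barrier came out 1.2 kcal/mol too low, which counts as a hit.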